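Exam question: for the step `COC(=O)C[N+:1](=[CH2:2])[O-:9].CN(C)C(=O)[C:7]#[CH:4]>>COC(=O)C[N:1]1[CH2:2][C:7](C(=O)N(C)C)=[CH:4][O:9]1`, follow the path from the reactant end to the product end, and state where the transition state lies and how high the barrier stands.

The ring of atoms in which the bonds change is a ring of five at the transition state: C2, N1, O9, C4 and C7. Three of them come from `[CH2:2]=[N+:1]([O-:9])CC(=O)OC`. In that molecule N1 carries a formal positive charge and is double-bonded to the methylene carbon C2 and single-bonded to O9, which carries a formal negative charge; N1 also bears a methylene group joined to the methyl ester. The other two atoms come from `[CH:4]#[C:7]C(=O)N(C)C`. There C7 and C4 are joined by a triple bond; C7 bears the dimethylamide group and C4 bears a hydrogen. The step drawn here, read from left to right, is a 1,3-dipolar cycloaddition of a nitrone to an alkyne.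

The drawn product is `COC(=O)C[N:1]1[CH2:2][C:7](C(=O)N(C)C)=[CH:4][O:9]1`. Two bonds form: C2-C7 and O9-C4. C2-N1 drops to a single bond, and C7-C4 drops to a double bond. N1 and O9 carry no formal charge in the product. Its ring has five atoms, N1, C2, C7, C4 and O9. The drawing joins C2 to the carbon bearing the dimethylamide group and O9 to the carbon bearing the hydrogen. What remains open is the energy of this change and the place of its transition state.

The path has a single stage. For the energies, unless something else is named, barriers are counted from the complex of the two partners and given in electronic energy, in the gas phase, at B3LYP-D3(BJ)/def2-SVP. For the bonds, bond orders are Wiberg bond orders in the IAO basis and charges are IAO charges.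

The atoms to watch are the pair C2 and C7 and the pair O9 and C4. At the start of the stretch, 2% into the stretch of the path in which the bonds change, the electronic energy at B3LYP-D3(BJ)/def2-SVP in the gas phase stands at 5.2 kcal/mol above the complex of the two partners; C2-C7 is 2.82 Å long (bond order 0.05), O9-C4 is 2.43 Å long (0.08).

Where does the transition state lie? The transition state is reached at 42% of the stretch of the path in which the bonds change.

How high does it stand? The calculation gives a 12.9 kcal/mol barrier in electronic energy above the complex of the two partners at B3LYP-D3(BJ)/def2-SVP in the gas phase. Beside it stands a 16.2 kcal/mol barrier in electronic energy above the complex of the two partners at ωB97M-V/def2-TZVP//B3LYP-D3(BJ)/def2-SVP in the gas phase.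

How far have the two forming bonds come at that point? Early or late is judged here by the bond orders: on average the two forming bonds have come 31% of their way at the transition state (early under 40%, late over 60%), which makes it early; the place on the way, in per cent of the stretch, is a second measure.

Now look at C2-C7 and O9-C4 again, on the product side of the saddle point. 50% into the stretch of the path in which the bonds change, the electronic energy at B3LYP-D3(BJ)/def2-SVP in the gas phase stands at 11.9 kcal/mol above the complex of the two partners; C2-C7 is 2.21 Å long (bond order 0.39), O9-C4 is 1.90 Å long (0.49).

The path goes on beyond the point at 50% of that stretch: the energy there is still 57.1 kcal/mol above the minimum at the product end of the path. For the step as a whole, the calculation arrives at a -45.2 kcal/mol reaction energy in electronic energy between the minima at the two ends of the path at B3LYP-D3(BJ)/def2-SVP in the gas phase.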